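The drawn reaction, `c1cnc(c(NS(=O)(c2ccc(cc2)NC(/[CH:5]=[CH:6]/c2ccc([N+](=O)[O-])s2)=O)=O)n1)O.[cH:1]1[cH:7]o[cH:9][cH:4]1>>[N+](=O)(c1ccc([C@H:6]2[C@H:5](C(Nc3ccc(S(=O)(=O)Nc4c(O)nccn4)cc3)=O)[C@H:9]3[CH:4]=[CH:1][C@@H:7]2O3)s1)[O-]`, places an amide carbonyl on C5 of the substrate's alkene and a thiophene ring bearing a nitro group on C6. In the furan, C7 and C9 are the two carbons bonded to the ring oxygen, and C1 and C4 are the two carbons between them. Two bonds form, C6-C7 and C5-C9. C5-C6, C7-C1 and C4-C9 each drop to a single bond, and C1-C4 becomes double. The drawing shows a Diels-Alder reaction.

The forecaster had the structures, the bonds that change, the method and the questions, and no number. The forecaster reasoned that the nitro-bearing ring would be the stronger acceptor on the alkene. The nitro group should spread negative charge over the thiophene ring. The amide should be the weaker acceptor, with its nitrogen donating into the carbonyl. C5 should then be the more electrophilic carbon, and charge from the furan should build up at C6. Hence the forecaster expected a short C5-C9 and a clearly longer C6-C7 at the saddle point. Acceptor groups at both ends of the alkene should lower the barrier, while the furan's lost ring stabilisation and the substitution on both alkene carbons should raise it. The origin of both geometries and energies is OrbMol v2, a neural network potential. The potential was fitted to ωB97M-V/def2-TZVPD. A small network trained on related steps at the potential's target DFT level corrected both geometries and energies.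

How far apart do the reacting carbons stand at the saddle point? The saddle point shows lengths of 2.08 Å for C6-C7 and 2.13 Å for C5-C9. The forecast of 2.48 Å for C6-C7 was 0.40 Å too long. For the other forming bond, the guess of 2.05 Å for C5-C9 was 0.08 Å too short. The product side has C6-C7 measuring 1.57 Å at the path's product end and C5-C9 at 1.57 Å at the product end.

GFN2-xTB supplied both the charges and the Wiberg bond orders. The two forming bonds carry a C6-C7 bond order of 0.36 at the saddle and a C5-C9 bond order of 0.36. The alkene carbons show a C5-C6 bond order of 1.38. Around the furan carbons the same structure has a C7-C1 bond order of 1.29, a C1-C4 bond order of 1.56 and a C4-C9 bond order of 1.30.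

How high is the climb to this structure? Barriers are counted from the separate molecules, in gas-phase electronic energy. This step has a 19.7 kcal/mol barrier. The blind forecast of 17.0 kcal/mol for the barrier ended up 2.7 kcal/mol too low. For the balance of the two sides, the calculation returns a reaction energy of -9.9 kcal/mol between the separated, relaxed molecules of both sides. One starting conformer lies behind the barrier. The carbonyl group on the alkene lies away from the diene (exo), and the other approach is not told here.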